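`C=[C:8]([OH:6])[C:7](=O)/[CH:5]=[CH:4]\C`

Look with me at the ring of atoms in which the bonds change: H6, C4, C5, C7, C8 and O6. At the saddle point these reacting atoms form a ring of six. Where do they sit in the starting molecule? Here it is with its labels: `C=[C:8]([OH:6])[C:7](=O)/[CH:5]=[CH:4]\C`. O6 carries H6 and is bonded to C8. C8 is joined to the carbonyl carbon C7, C7 to C5, and C5 is drawn with a double bond to C4, which bears a methyl group.

What has to happen? Read it from the whole step, `C=[C:8]([OH:6])[C:7](=O)/[CH:5]=[CH:4]\C>>C[CH2:4][CH:5]=[C:7]=O.C=[C:8]=[O:6]`. The bond C4-H6 forms. The bond O6-H6 breaks, and C7-C8 breaks too, so one molecule becomes two. C8-O6 rises to a double bond, and C7-C5 rises to a double bond. C5-C4 drops to a single bond. You end with two fragments, `CCC=C=O` and `C=C=O`, each with a carbon that holds two double bonds.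

Now you need an energy, and an energy needs a convention. Throughout, energies are given in electronic energy at B3LYP-D3(BJ)/def2-SVP in the gas phase, unless something else is named, and a barrier is counted from the minimum at the reactant end of the path. The saddle point and the minima on both sides of it were optimised at B3LYP-D3(BJ)/def2-SVP; every other level named below is a single point on those structures.

Two questions are open. How high is the barrier at each level? And by how much does the number differ once you leave the level that gave the structures?

Take the barriers to begin with. For this hydrogen shift with its carbon-carbon cleavage, the barrier in electronic energy above the minimum at the reactant end of the path in the gas phase, always with the saddle point and the minima on both sides as optimised at B3LYP-D3(BJ)/def2-SVP, comes to 52.7 kcal/mol at B3LYP-D3(BJ)/def2-SVP, 52.6 kcal/mol at B3LYP/def2-SVP and 59.2 kcal/mol at M06-2X/def2-TZVP.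

What about the energy of the step as a whole? The geometry's own level yields a 13.5 kcal/mol reaction energy in electronic energy between the minima at the two ends of the path at B3LYP-D3(BJ)/def2-SVP in the gas phase. The next level in the same order has a 12.0 kcal/mol reaction energy in electronic energy between the minima at the two ends of the path at B3LYP/def2-SVP//B3LYP-D3(BJ)/def2-SVP in the gas phase. For the third you get a 12.2 kcal/mol reaction energy in electronic energy between the minima at the two ends of the path at M06-2X/def2-TZVP//B3LYP-D3(BJ)/def2-SVP in the gas phase.

Then come the shifts of the barrier, in that same order of levels. You will find that, in electronic energy in the gas phase, the change from B3LYP-D3(BJ)/def2-SVP to B3LYP/def2-SVP//B3LYP-D3(BJ)/def2-SVP moves the barrier, counted from the minimum at the reactant end of the path, by 0.1 kcal/mol, which counts as about the same. And for the remaining level, in electronic energy in the gas phase, the change from B3LYP-D3(BJ)/def2-SVP to M06-2X/def2-TZVP//B3LYP-D3(BJ)/def2-SVP raises the barrier, counted from the minimum at the reactant end of the path, by 6.5 kcal/mol.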